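`[H]/[N:9]=[CH:1]/[O:7][CH2:5]N`

The C5-O7 bond is the one that the opening step breaks. In the starting molecule, `[H]/[N:9]=[CH:1]/[O:7][CH2:5]N`, written without labels as `[H]/N=C/OCN`, the imine nitrogen N9 is doubly bonded to C1. C1 is singly bonded to O7, and O7 carries the methylene carbon C5 with its amino group. N9 and C1 each bear one hydrogen, and C5 bears two.

Which atom holds C5 in the product of this step? N9 sits two bonds from O7, with C1 between them, and it is the only other heteroatom of that three-atom unit. In step 1 C5-N9 forms and C5-O7 breaks.

What molecule does that give? It gives `N[CH2:5][NH:9][CH:1]=[O:7]`, or `NCNC=O` without labels. In this drawing the aminomethyl group stands on nitrogen, and N9 is bonded to two carbons and one hydrogen. The double bond of the three-atom unit has changed sides. N9-C1 drops to a single bond, and C1-O7 rises to a double bond. The drawing is that of a formamide substituted on nitrogen.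

What stays as drawn? The amino group on C5, both hydrogens of C5, the hydrogen on C1 and the hydrogen on N9 are bonded in the product of this step as in its reactant. No atom is lost, and the two sides are isomers.

What does the saddle point of this step look like? The reacting atoms C5, O7, C1 and N9 form a ring of four atoms there. A word on terms: by bond order is meant the Wiberg bond order in the IAO basis, by charge the IAO charge, at B3LYP-D3(BJ)/def2-SVP on the data set's geometries. How far is C5 from each of its two partners? The computed geometry has 2.40 Å for C5-O7 and 2.49 Å for C5-N9 at the saddle point of step 1. The bond orders that go with these distances are a C5-O7 bond order of 0.20 and a C5-N9 bond order of 0.20. And the two bonds of the frame that holds N9 and O7? The calculation finds an N9-C1 bond order of 1.59 and a C1-O7 bond order of 1.43.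

What is a label worth from here on?

An atom keeps its label through the whole chain. Among like atoms of a molecule, which one carries a label on is our convention, no finding.

Which bonds of `N[CH2:5][NH:9][CH:1]=[O:7]` does the second step change? C5 bears two hydrogens, and H5 is one of them. C5 is bonded to N9, and N9 is bonded to the formyl carbon C1, which has one hydrogen of its own and a double bond to O7. In step 2 C1-H5 forms and C5-H5 and N9-C1 break. Of the bonds drawn, one forms and two break in this step.

What stands on the product side? There are two molecules. One is `[H]/[N:9]=[CH:5]\N`, plain `[H]/N=C\N`. In it C5 has one hydrogen, its amino group and N9. C5-N9 rises to a double bond. The other is `[CH2:1]=[O:7]`, plain `C=O`. In it C1 has its double bond to O7 and two hydrogens, the former H5 among them. The two drawings are formamidine and formaldehyde.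

What stays as drawn in this step? The amino group on C5, the hydrogen on N9 and the double bond from C1 to O7 stand on both sides.

What does this saddle point look like? The reacting atoms H5, C5, N9 and C1 form a ring of four atoms. Where does H5 stand between its two carbons, and how long is the bond from nitrogen to the formyl carbon? The optimised structure has 1.30 Å for C1-H5 and 1.64 Å for C5-H5 and 1.55 Å for N9-C1 at the saddle point of step 2. In bond orders the picture shows a C1-H5 bond order of 0.57 and a C5-H5 bond order of 0.27. Beside them stand an N9-C1 bond order of 0.82 and a C5-N9 bond order of 1.08.

What has changed over both steps?

From the first structure to the last, by the labels: C5-N9 and C1-H5 are there at the end and were not at the start; C5-O7, C5-H5 and N9-C1 were there at the start and are not at the end.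

How high do the two saddle points lie, and by what convention are the energies counted?

At B3LYP-D3/TZVP in the gas phase, all energies are electronic energies, without zero-point or thermal corrections; a barrier counts from the side before its step, each molecule optimised on its own. The RGD1 data set reports no path followed from any of these saddle points at a DFT level: it tied each to its reaction by a trained classifier; the energies, at B3LYP-D3/TZVP, are the set's; the bond orders and charges, at B3LYP-D3(BJ)/def2-SVP on its geometries, are ours. The data set lists step 1 in the opposite direction: there the side told here as the reactant is listed as the product, and the barrier told here is counted from the data set's own energies of the saddle point and of that side.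

May the two entries be laid end to end?

The numbers do not say that a molecule would take this road: the data set holds each step as an entry of its own, and the joining is ours: one entry's product is the next entry's reactant, and its energies in the two entries agree within 0.05 kcal/mol. In kcal/mol, with the starting molecule at zero: step 1 climbs 26.1 to 26.1 and ends at -21.3; step 2 climbs 70.9 to 49.6 and ends at 10.0.

How is a height in this block made? For the second step: the product of step 1 lies 21.3 kcal/mol below the starting molecule; step 2's barrier is 70.9 kcal/mol; so its saddle point lies 49.6 kcal/mol above the starting molecule.

Which point stands at the top? In the calculation, the highest point of this chain is the saddle point of step 2, 49.6 kcal/mol above the starting molecule.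

What is the largest rise? Computed, the largest rise from a point of this chain to a later saddle point is 70.9 kcal/mol, from the product of step 1 to the saddle point of step 2.

Where does the last side stand? For the two product molecules: this chain ends 10.0 kcal/mol above the starting molecule.

What are the two ways open to `NCNC=O`? Seen from that molecule: from the product of step 1 the way back is lower than the way on: 47.5 kcal/mol back over step 1's saddle point, 70.9 kcal/mol on over step 2's.

What do the two barriers say when set side by side? On that: step 2 has the largest barrier, 70.9 kcal/mol, which is also the largest rise to any later saddle point: judged by electronic energy, it is the slowest step of this chain.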